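`c1nc2ccc(OC)cc2[c:2]([NH:4][C:3]([C@:1]2(O)CC[C@H](CC2)NCc2cc3OCCOc3cn2)=[O:5])c1`

On both sides of this step the atoms stay joined exactly as they are: the methoxy quinoline, the cyclohexane ring with its hydroxyl on C1, and the amine arm that runs out to the pyridine fused to a dioxane ring. You asked what it costs this amide to turn over; start from the drawing.

`c1nc2ccc(OC)cc2[c:2]([NH:4][C:3]([C@:1]2(O)CC[C@H](CC2)NCc2cc3OCCOc3cn2)=[O:5])c1`

The carbonyl carbon C3 holds O5 and C1, N4 holds H4 and the quinoline carbon C2, and the moving part is C3-N4. The motion is a rotation around the carbon-nitrogen bond in an N-aryl amide. H4 and C2 trade places: H4 is on the side of O5 in the first minimum, C2 in the second minimum. Both energies and geometries stem from OrbMol v2, a neural network potential. Before those numbers came out, a forecast was made from the drawing alone, and it is worth reading first.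

The forecaster read the axis as an amide link with a share of double-bond character, tying the carbonyl to a secondary nitrogen. The start looked like the less common arrangement to the forecaster, with the aryl ring beside the bulky carbinol carbon C1, pressed by the quinoline's own ring hydrogens, twisted out of the amide plane and robbed of conjugation. The end looked better: C2 beside O5 gave the usual anilide geometry, the ring escaped C1, and H4 beside C1 could touch the hydroxyl oxygen. That reasoning pointed downhill, partly from the intrinsic preference of the amide and partly from relieved crowding and the added contact. For the barrier, the forecaster began from the stable form, judged it lower than in simple alkyl amides because the aryl group competed for the nitrogen lone pair and the tertiary acyl group was crowded, and then took off the downhill step. At the transition state the forecaster pictured resonance lost and the nitrogen pyramidalising, with C3-N4 stretching toward a single bond.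

Now to the calculation itself. The measure is gas-phase electronic energy, from the starting form. The answer to your question is a barrier of 10.0 kcal/mol. One initial conformer lies behind the barrier. The guess for the barrier, 12.0 kcal/mol, came out 2.0 kcal/mol too high. The second minimum faces a return barrier of 14.3 kcal/mol. The step ends 4.3 kcal/mol below its start, and on the end minus the start the forecaster gave -6.0 kcal/mol, which is 1.7 kcal/mol too low. The potential was trained to match ωB97M-V/def2-TZVPD.

Next, keep the drawing beside you and follow the axis from end to end. C3-N4 measures 1.44 Å at the transition state, against 1.37 Å in the first minimum and 1.36 Å in the second minimum. The forecast of 1.44 Å for the axis at the transition state met the computed value. The neighbours of C3 take part too. C3-C1 is 1.51 Å at the transition state, against 1.54 Å in the first minimum and 1.53 Å in the second minimum, and at the transition state C3-O5 stands at 1.20 Å; it is 1.22 Å in the first minimum and 1.22 Å in the second minimum. Turn now to N4. The sum of the three bond angles at N4 moves from 358° through about 345° in the transition structure to 360°. The torsions give the turning itself. In the first minimum the torsion O5-C3-N4-H4 is about 5°, at the saddle point 75°, in the second minimum about 180°. The torsion O5-C3-N4-C2 reads -62° in the transition state, against about 170° in the first minimum and about 0° in the second minimum. At the saddle point H4 and C2 straddle the carbonyl plane and lean toward O5. The group joined through C2-N4 turns as well. Just one of the two paths over the top was computed.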